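`C[C:9]#[N+:5][S-:4].C1CC[C:3](=[O:8])C1`

Let us put on the board what has to be made, C9-O8 and S4-C3, in the step `C[C:9]#[N+:5][S-:4].C1CC[C:3](=[O:8])C1>>C[C:9]1=[N:5][S:4][C:3]2(CCCC2)[O:8]1`. The step drawn here, read from left to right, is a 1,3-dipolar cycloaddition of a nitrile sulfide to a carbonyl group.

Take the left side to begin with. In `C[C:9]#[N+:5][S-:4]` a methyl group stands on C9, C9 is triply bonded to N5, and N5 is bonded to S4. N5 carries a positive formal charge and S4 a negative one. The other partner, `[O:8]=[C:3]1CCCC1`, is a ring of five carbon atoms with one carbonyl group. The carbonyl carbon is C3 and its oxygen is O8.

Nothing is drawn as breaking outright. What the drawing asks of the old bonds is this: C9-N5 goes from triple on the left to double on the right, and O8-C3 drops to a single bond. The three atoms C9, N5 and S4 form a chain, and its two ends take up the two atoms of the carbonyl group, with the oxygen going to C9 and the sulfur to C3.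

On the right, in `C[C:9]1=[N:5][S:4][C:3]2(CCCC2)[O:8]1`, both formal charges are gone and C9 keeps its methyl group. The new ring has five members and shares one carbon with the old ring. Going round it we pass C9, N5, S4, C3 and O8, and C3 is the shared atom. Every atom of the two partners reappears on the right, so nothing is lost along the way.

Now we want numbers on the board, and we fix the terms for them: what follows is electronic energy at B3LYP-D3(BJ)/def2-SVP in the gas phase wherever nothing else is named, with each barrier counted from the complex of the two partners. For the bonds, the bond orders are of Wiberg's kind, in the IAO basis. The path has a single stage.

We follow the path now, with our eyes on C9-O8 and S4-C3. At 25% of the stretch of the path in which the bonds change the electronic energy at B3LYP-D3(BJ)/def2-SVP in the gas phase is 12.1 kcal/mol above the complex of the two partners, with C9-O8 at 2.16 Å (bond order 0.12), S4-C3 at 2.76 Å (0.17).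

Where does the transition state lie? The transition state lies at 45% of the stretch of the path in which the bonds change.

How far have the two forming bonds moved in bond order there? The two forming bonds have made 36% of their change in bond order at the transition state, on average: by that measure (under 40% early, over 60% late) it is early; where it lies on the way, in per cent of the stretch, is another measure.

And how high does the transition state stand above the complex? The calculation gives a 15.8 kcal/mol barrier in electronic energy above the complex of the two partners at B3LYP-D3(BJ)/def2-SVP in the gas phase, beside a 16.3 kcal/mol barrier in electronic energy above the complex of the two partners at ωB97M-V/def2-TZVP//B3LYP-D3(BJ)/def2-SVP in the gas phase.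

The path carries on over the transition state. We look again at C9-O8 and S4-C3. At 75% of the stretch of the path in which the bonds change the electronic energy at B3LYP-D3(BJ)/def2-SVP in the gas phase is 1.4 kcal/mol above the complex of the two partners, with C9-O8 at 1.50 Å (bond order 0.85), S4-C3 at 2.36 Å (0.68).

The point at 75% of that stretch is not the path's end: its energy stands 19.6 kcal/mol above the minimum at the product end of the path. The calculation finds a -18.2 kcal/mol reaction energy in electronic energy between the minima at the two ends of the path at B3LYP-D3(BJ)/def2-SVP in the gas phase. With the geometries unchanged, a better level, ωB97M-V/def2-TZVP, gives this step a reaction energy of -27.0 kcal/mol.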